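I start from the drawing: `C/[CH:6]=[N+:2](/C)[O-:5].CC(=O)[C:3](C)=[CH2:7]>>CC(=O)[C@@:3]1(C)[C@H:6](C)[N:2](C)[O:5][CH2:7]1`. C6 carries a methyl group and a hydrogen. N2 carries a methyl group and a formal positive charge, and O5 carries the formal negative charge. On the other molecule, C3 bears a methyl group and the acetyl group, and C7 is a methylene end. Two bonds must form: C6-C3 and O5-C7. C6-N2 drops to a single bond, and C3-C7 drops to a single bond. In the product, C3, C6, N2, O5 and C7 make a ring of five atoms.

The step drawn here, read from left to right, is a 1,3-dipolar cycloaddition of a nitrone to an alkene.

The saddle point in the calculation is endo, with the acetyl carbonyl group s-cis to the C3-C7 double bond, and its reacting atoms form a ring of five atoms. That saddle point and the minima on both sides were optimised at B3LYP-D3(BJ)/def2-SVP. Every other level is a single point on those geometries. How high is the barrier? How far does that number differ from level to level? And what of the reaction energy?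

Here the level is B3LYP-D3(BJ)/def2-SVP in the gas phase, energies are told in electronic energy and a barrier is measured from the separated molecules, save where something else is named. My starting number is a barrier that comes to 7.0 kcal/mol in electronic energy above the separated molecules at B3LYP-D3(BJ)/def2-SVP in the gas phase. Now I take the other levels in turn. The calculation gives a barrier that comes to 17.0 kcal/mol in electronic energy above the separated molecules at B3LYP/6-31G(d)//B3LYP-D3(BJ)/def2-SVP in the gas phase. With the same basis set and another functional comes a barrier that comes to 7.2 kcal/mol in electronic energy above the separated molecules at M06-2X/6-31G(d)//B3LYP-D3(BJ)/def2-SVP in the gas phase. The next two levels share one functional. One of them yields a barrier that comes to 8.7 kcal/mol in electronic energy above the separated molecules at ωB97X-D/def2-SVP//B3LYP-D3(BJ)/def2-SVP in the gas phase. Its partner yields a barrier that comes to 12.9 kcal/mol in electronic energy above the separated molecules at ωB97X-D/6-311+G(d,p)//B3LYP-D3(BJ)/def2-SVP in the gas phase. The remaining level yields a barrier that comes to 12.7 kcal/mol in electronic energy above the separated molecules at ωB97M-V/def2-TZVP//B3LYP-D3(BJ)/def2-SVP in the gas phase.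

Now the reaction energies, in the same sequence. I begin with a reaction energy that comes to -24.4 kcal/mol in electronic energy between the separate, relaxed molecules of the two sides at B3LYP-D3(BJ)/def2-SVP in the gas phase. Next comes a reaction energy that comes to -16.4 kcal/mol in electronic energy between the separate, relaxed molecules of the two sides at B3LYP/6-31G(d)//B3LYP-D3(BJ)/def2-SVP in the gas phase. After it I have a reaction energy that comes to -34.4 kcal/mol in electronic energy between the separate, relaxed molecules of the two sides at M06-2X/6-31G(d)//B3LYP-D3(BJ)/def2-SVP in the gas phase. The following level yields a reaction energy that comes to -31.7 kcal/mol in electronic energy between the separate, relaxed molecules of the two sides at ωB97X-D/def2-SVP//B3LYP-D3(BJ)/def2-SVP in the gas phase. Its partner yields a reaction energy that comes to -26.8 kcal/mol in electronic energy between the separate, relaxed molecules of the two sides at ωB97X-D/6-311+G(d,p)//B3LYP-D3(BJ)/def2-SVP in the gas phase. The remaining level yields a reaction energy that comes to -28.7 kcal/mol in electronic energy between the separate, relaxed molecules of the two sides at ωB97M-V/def2-TZVP//B3LYP-D3(BJ)/def2-SVP in the gas phase.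

What separates each barrier from the one at the geometry's own level? I keep my sequence. With B3LYP-D3(BJ)/def2-SVP as the reference, B3LYP/6-31G(d)//B3LYP-D3(BJ)/def2-SVP gives a barrier, counted from the separated molecules, that is 10.0 kcal/mol higher, in electronic energy in the gas phase. For the next level, with B3LYP-D3(BJ)/def2-SVP as the reference, M06-2X/6-31G(d)//B3LYP-D3(BJ)/def2-SVP moves the barrier, counted from the separated molecules, by no more than 0.2 kcal/mol, in electronic energy in the gas phase: the two values count as about the same. Then I reach the pair that shares a functional. With B3LYP-D3(BJ)/def2-SVP as the reference, ωB97X-D/def2-SVP//B3LYP-D3(BJ)/def2-SVP gives a barrier, counted from the separated molecules, that is 1.7 kcal/mol higher, in electronic energy in the gas phase. For its partner, with B3LYP-D3(BJ)/def2-SVP as the reference, ωB97X-D/6-311+G(d,p)//B3LYP-D3(BJ)/def2-SVP gives a barrier, counted from the separated molecules, that is 5.9 kcal/mol higher, in electronic energy in the gas phase. One level remains. With B3LYP-D3(BJ)/def2-SVP as the reference, ωB97M-V/def2-TZVP//B3LYP-D3(BJ)/def2-SVP gives a barrier, counted from the separated molecules, that is 5.7 kcal/mol higher, in electronic energy in the gas phase.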